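`c1cc(=O)n([CH2:4][C:5](=[O:2])[NH:3][c:7]2cc3c(cccc3)[n:1]2C)cc1`

Start with the neighbours of the amide bond. N3 carries H3 and the indole carbon C7, and C5 carries the carbonyl oxygen O2 and the methylene C4. C7 has N1 with its methyl group on one side and a ring carbon bearing a hydrogen on the other. C4 leads on to the ring nitrogen of a pyridone, which has its own carbonyl oxygen on the adjacent ring carbon. Here is the molecule: `c1cc(=O)n([CH2:4][C:5](=[O:2])[NH:3][c:7]2cc3c(cccc3)[n:1]2C)cc1`. The motion is a rotation around the carbon-nitrogen bond in an N-aryl amide. The indole and the pyridone both travel as whole groups, one on each end of the amide. The source of both geometries and energies is OrbMol v2, a neural network potential.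

The drawing leaves several things open. Where do C7 and H3 sit around the carbonyl at each stage? Does N3 keep its shape during the turn? How far does C5-N3 stretch? How does the indole sit against the amide? What does the climb cost?

Take the sides first. C7 and H3 trade places: C7 is on the side of O2 before the turn, H3 after the turn. The torsion angle O2-C5-N3-H3 goes from about 165° before the turn to 63° at the transition state and to about 5° after the turn. The dihedral angle O2-C5-N3-C7 is about 5° before the turn, -64° at the transition state and about 175° after the turn. At the transition state both groups on N3 lean toward O2, one on each face of the carbonyl plane.

Now look at the nitrogen. The angle sum at N3 moves from 358° through about 335° in the transition structure to 359°. Just one of the two paths over the top was followed.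

Next come the bonds at the carbonyl carbon. C5-N3 goes from 1.36 Å through 1.45 Å at the saddle point to 1.37 Å. C5-C4 is 1.53 Å before the turn, 1.51 Å in the transition structure and 1.53 Å after the turn.

The indole comes last. The twist about C7-N3 (zero when flat) moves from about 65° through about 85° at the transition state to about 90°. OrbMol v2 aims to copy ωB97M-V with def2-TZVPD.

Now for the energies, all on one scale. Barriers count from the first minimum, as gas-phase electronic energy. The turn takes a climb of 17.7 kcal/mol to the saddle point. The path was traced from one initial conformer. From the final form, the molecule faces a barrier of 15.1 kcal/mol for the way back. Counted from the start, the final form is 2.6 kcal/mol higher.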